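Question: `C[CH:1]=[N+:5]=[N-:6]` adds to `C[C:2](C)=[CH2:9]` and gives the product `C[C@@H:1]1[N:5]=[N:6][CH2:9][C:2]1(C)C`; follow the path from one end to the other, and say where the transition state lies, how the two new bonds stand relative to each other there, and how high the barrier is.

Answer. At the reactant end there are two separate molecules. The diazo compound carries a methyl group and a hydrogen on C1. C1 is drawn with a double bond to N5, which bears the formal positive charge, and N5 is drawn with a double bond to the terminal N6, which bears the formal negative charge. The alkene has two methyl groups on C2 and an unsubstituted methylene end, C9. In the product the atoms C1, N5, N6, C9 and C2 make up a ring of five members. Reading the two drawings against each other gives the list of changes. C1-C2 forms. N6-C9 forms. C1-N5 drops to a single bond. C2-C9 drops to a single bond. N5 and N6 are drawn doubly bonded on both sides of the arrow, and the formal charges are gone in the product. C1 becomes a stereocentre, and C2 becomes a quaternary carbon next to it.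

The reacting atoms form a ring of five atoms at the transition state. The drawings leave three things open. Does the path run through one stage or through several? Where on the path is the top? Which of the two new bonds has come further there?

Two conventions are needed to go on. For the bonds, the charges are IAO charges and the bond orders are of Wiberg's kind, in the IAO basis. For the energies, energies are given in electronic energy at B3LYP-D3(BJ)/def2-SVP in the gas phase, unless something else is named, and a barrier is counted from the complex of the two partners.

On the number of stages, the path has a single stage.

The walk along the path starts on the climb, and the things to look at are the two gaps that have to close, from C1 to C2 and from N6 to C9, each with its bond order. In the calculation, at 25% of the stretch of the path in which the bonds change the electronic energy at B3LYP-D3(BJ)/def2-SVP in the gas phase is 17.2 kcal/mol above the complex of the two partners, with C1-C2 at 2.46 Å (bond order 0.17), N6-C9 at 2.38 Å (0.17).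

The next thing to look for is the top of the profile. The computed path shows that the transition state lies at 40% of the stretch of the path in which the bonds change. As for its character, judged by how far the bond changes have come, the transition state is early. On the question of the two new bonds, at the transition state, C1-C2 and N6-C9 are about equally far along.

The height of that top is the barrier. The path's own profile has a barrier in electronic energy above the complex of the two partners at B3LYP-D3(BJ)/def2-SVP in the gas phase that comes to 19.7 kcal/mol. A single-point energy on the same geometries yields a barrier in electronic energy above the complex of the two partners at ωB97M-V/def2-TZVP//B3LYP-D3(BJ)/def2-SVP in the gas phase that comes to 22.0 kcal/mol.

Beyond the top, each new bond has a midpoint of its own change that can be located on the path. For the carbon-carbon bond, C1-C2 reaches half of its change at 50% of the stretch of the path in which the bonds change. For the nitrogen-carbon bond, N6-C9 reaches half of its change at 53% of that stretch.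

What remains is the product end, where the ring is closing. The same two distances and bond orders are the things to read, along with the energy relative to the starting complex. There, at 98% of the stretch of the path in which the bonds change the electronic energy at B3LYP-D3(BJ)/def2-SVP in the gas phase is 19.4 kcal/mol below the complex of the two partners, with C1-C2 at 1.66 Å (bond order 0.91), N6-C9 at 1.63 Å (0.92).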